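How high is the barrier for `C[N:8]=[N+:4]=[N-:6].CC(=O)O[CH:7]=[CH2:2]>>CC(=O)O[C@H:7]1[N:6]=[N:4][N:8](C)[CH2:2]1`, and how much does that number depend on the level of theory?

Look at the bonds that have to be made and broken. Two bonds have to be made, N8-C2 and N6-C7. N8-C2 joins the nitrogen that carries the methyl group to the methylene end of the alkene. N6-C7 joins the terminal nitrogen, which bears the formal negative charge, to the alkene carbon that carries the ester oxygen. In the drawing, N8-N4 drops to a single bond, and C2-C7 drops to a single bond. The atoms stay connected in both cases, so the drawn product is a ring of five atoms: N8, N4, N6, C7 and C2.

As drawn, from left to right, this step is a 1,3-dipolar cycloaddition of an azide to an alkene.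

At the saddle point, the reacting atoms form a ring of five atoms. That saddle point and the minima on both sides were optimised at B3LYP-D3(BJ)/def2-SVP. Each other level is a single point: it takes those structures unchanged and supplies a new energy for each of them. So the number you ask for always comes with a level attached, and two questions are open. What does going to each other level do to the barrier? And what is the barrier at each level?

For all that comes now, here the level is B3LYP-D3(BJ)/def2-SVP in the gas phase, energies are told in electronic energy and a barrier is measured from the separated molecules, save where something else is named.

Take the shifts in turn, beginning with the level that keeps the basis set of the optimisation and changes the functional: from B3LYP-D3(BJ)/def2-SVP to PBE0-D3(BJ)/def2-SVP//B3LYP-D3(BJ)/def2-SVP the barrier, counted from the separated molecules, moves by 0.0 kcal/mol: the two values count as about the same; both barriers are in electronic energy in the gas phase.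

Next comes a level with another functional and another basis set: with B3LYP-D3(BJ)/def2-SVP as the reference, M06-2X/6-31G(d)//B3LYP-D3(BJ)/def2-SVP gives a barrier, counted from the separated molecules, that is 2.1 kcal/mol higher, in electronic energy in the gas phase.

The last level brings a third basis set and a further functional: with B3LYP-D3(BJ)/def2-SVP as the reference, ωB97X-D/6-311+G(d,p)//B3LYP-D3(BJ)/def2-SVP gives a barrier, counted from the separated molecules, that is 5.8 kcal/mol higher, in electronic energy in the gas phase.

Now for the barriers themselves, in that same order. The starting point is a barrier of 14.7 kcal/mol in electronic energy above the separated molecules at B3LYP-D3(BJ)/def2-SVP in the gas phase. The single point with the unchanged basis set gives a barrier of 14.7 kcal/mol in electronic energy above the separated molecules at PBE0-D3(BJ)/def2-SVP//B3LYP-D3(BJ)/def2-SVP in the gas phase. The next calculation yields a barrier of 16.8 kcal/mol in electronic energy above the separated molecules at M06-2X/6-31G(d)//B3LYP-D3(BJ)/def2-SVP in the gas phase. The final one arrives at a barrier of 20.5 kcal/mol in electronic energy above the separated molecules at ωB97X-D/6-311+G(d,p)//B3LYP-D3(BJ)/def2-SVP in the gas phase.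

You will also want the energy of the whole step, from the two open-chain molecules to the ring. Again we begin with the level of the optimisation, which gives a -28.5 kcal/mol reaction energy in electronic energy between the separate, relaxed molecules of the two sides at B3LYP-D3(BJ)/def2-SVP in the gas phase. The same structures then carry a -36.0 kcal/mol reaction energy in electronic energy between the separate, relaxed molecules of the two sides at PBE0-D3(BJ)/def2-SVP//B3LYP-D3(BJ)/def2-SVP in the gas phase. Next in line stands a -36.4 kcal/mol reaction energy in electronic energy between the separate, relaxed molecules of the two sides at M06-2X/6-31G(d)//B3LYP-D3(BJ)/def2-SVP in the gas phase. The series closes with a -31.5 kcal/mol reaction energy in electronic energy between the separate, relaxed molecules of the two sides at ωB97X-D/6-311+G(d,p)//B3LYP-D3(BJ)/def2-SVP in the gas phase.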